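Notes to self on `C/[C:8](N[C:5](O)=[O:3])=[CH:7]/N>>C[C@:8]12N[C@@:5]1(O)[O:3][C@H:7]2N`. Start with what sits on the reacting atoms in `C/[C:8](N[C:5](O)=[O:3])=[CH:7]/N`. C8 is an alkene carbon carrying a methyl group and the carbamate nitrogen. C7 is its alkene partner, carrying one hydrogen and an amino group. C5 is the carbonyl carbon of the carbamic acid unit: it bears the hydroxyl group, the same nitrogen that is bonded to C8, and the carbonyl oxygen O3. So C8 and C5 are already linked through one nitrogen atom.

Bond bookkeeping from the drawings. C5-C8 forms, and this closes a three-membered ring of C8, nitrogen and C5. C7-O3 forms, and this closes a four-membered ring of C8, C7, O3 and C5. C8-C7 drops to a single bond and C5-O3 drops to a single bond. The two rings of `C[C@:8]12N[C@@:5]1(O)[O:3][C@H:7]2N` share the C5-C8 edge, and the four reacting atoms make up a ring of four in the transition state.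

What would one expect from the structures alone? The forecaster reasoned that the amino group on C7 pushes electron density onto C8, so that C8 should act as the nucleophilic carbon. It reasoned that C5 is the electrophilic site with its two oxygens and one nitrogen. C8 was therefore expected to attack C5 at the start, building iminium character at C7 and alkoxide character on O3. The oxygen would swing round onto C7 only afterwards. The forecaster pictured a single transition state on a path that would still run in two recognisable stages. The forecaster argued that two small fused rings should put the product well above the reactant, so that the transition state should come late. For the barrier it expected a very costly closure, since nothing outside the molecule would stabilise the polar character.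

Conventions for everything below: the level is B3LYP-D3(BJ)/def2-SVP in the gas phase and the energies are given in electronic energy, unless something else is named; a barrier is counted from the minimum at the reactant end of the path. Also, the bond orders are of Wiberg's kind, in the IAO basis.

Now walk the path from the reactant end. The thing to watch at the opening checkpoint is the pair of distances across the four-atom ring: at 26% of the stretch of the path in which the bonds change the electronic energy at B3LYP-D3(BJ)/def2-SVP in the gas phase is 61.5 kcal/mol above the minimum at the reactant end of the path, with C5-C8 at 1.76 Å (bond order 0.35), C7-O3 at 2.53 Å (0.05).

Where is the top? The calculation places it as follows: the transition state lies at 56% of the stretch of the path in which the bonds change. On the position: the blind forecast that the transition state would be late does not hold: judged by how far the bond changes have come, the transition state is central.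

How high is it? For the path's own level the calculation gives a barrier in electronic energy above the minimum at the reactant end of the path at B3LYP-D3(BJ)/def2-SVP in the gas phase that comes to 78.2 kcal/mol. The single-point refinement on the same geometry gives a barrier in electronic energy above the minimum at the reactant end of the path at ωB97M-V/def2-TZVP//B3LYP-D3(BJ)/def2-SVP in the gas phase that comes to 73.3 kcal/mol. On the height: the blind forecast of 62.0 kcal/mol for the barrier in electronic energy above the minimum at the reactant end of the path at B3LYP-D3(BJ)/def2-SVP in the gas phase came out 16.2 kcal/mol too low.

Next, look past the top, near the product end, and check the oxygen closure onto C7 again: at 97% of the stretch of the path in which the bonds change the electronic energy at B3LYP-D3(BJ)/def2-SVP in the gas phase is 69.0 kcal/mol above the minimum at the reactant end of the path, with C5-C8 at 1.46 Å (bond order 0.91), C7-O3 at 1.65 Å (0.71).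

Do the two new bonds change at once or in sequence? On the sequence: the blind forecast that C5-C8 would change before C7-O3 along the path holds: along the path C7-O3 lags behind C5-C8. On the shape of the path: the forecast that the path would run in two stages does not hold: along the path the bonds change in one stage.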